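`C[C@@:8]1([CH:9]=O)[CH:7]=[CH:6][CH:2]=[C:1]1Cl>>C[C:8]1=[C:1](Cl)[CH:2]=[CH:6][C@H:7]1[CH:9]=O`

`C[C:1]1=[CH:2][CH:6]=[CH:7][C@:8]1(C)[CH:9]=O>>C[C:1]1=[C:8](C)[C@@H:7]([CH:9]=O)[CH:6]=[CH:2]1`

The pair shown is made of two reactions of a single class: from left to right as drawn, a [1,5]-sigmatropic shift of an acyl group around a cyclopentadiene ring each time.

The single change between the two structures is the group on C1: a chlorine atom in the chloro member, a methyl group in the methyl member. On the left-hand side of each reaction stands a cyclopentadiene ring with double bonds at C7-C6 and C2-C1, whose C8 carries a methyl group and a formyl group with C9 as its carbon. On the right-hand side stands an isomeric cyclopentadiene ring, whose C7 carries the formyl group and a hydrogen. In both members the right-hand side has the new bond C9-C7 and double bonds at C8-C1 and C6-C2; C9-C8 is lost, and the double bonds at C7-C6 and C2-C1 are gone. On both sides the changed group stands on C1, itself an atom whose ring bonds change, and C1 is bonded to C8. The formyl group stands on the neighbouring C8 on the left-hand side and on C7, separated from C1 by C8, on the right-hand side.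

The structures of reactants and products were optimised once, at B3LYP-D3(BJ)/def2-SVP, and both levels use them; what is compared throughout is the electronic reaction energy in the gas phase; lower means more negative or less positive, and a lower member is named only where the two differ by more than 1.0 kcal/mol; a reaction energy is, for both members, the difference between the reactant and the product, each at its lowest located minimum, left-hand side subtracted from right-hand side.

The reaction energies at B3LYP-D3(BJ)/def2-SVP are -1.4 kcal/mol (the chloro member) and -0.3 kcal/mol (the methyl member): the chloro member is lower in reaction energy by 1.1 kcal/mol.

At ωB97M-V/def2-TZVP, -1.6 kcal/mol is computed as the reaction energy of the chloro member, -0.2 kcal/mol as that of the methyl member: a difference of 1.4 kcal/mol, and the chloro member lies lower.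

The difference, the methyl member's reaction energy less the chloro member's, is what a formal exchange would cost or give: the methyl member's reaction forwards together with the chloro member's backwards.

Between B3LYP-D3(BJ)/def2-SVP and ωB97M-V/def2-TZVP the shifts in reaction energy are -0.2 kcal/mol for the chloro member, +0.1 kcal/mol for the methyl member: the difference goes from +1.1 kcal/mol to +1.4 kcal/mol, a change of 0.3 kcal/mol.

The count for this class covers 155 pairs built from 129 reactions: 0.3 kcal/mol is the median size of a difference's change, 0.6 kcal/mol that of a reaction energy's shift; in eight pairs out of ten the change is 0.7 kcal/mol or less; ranking is possible at B3LYP-D3(BJ)/def2-SVP for 78 pairs: at ωB97M-V/def2-TZVP the ranking comes out the same in 60, opposite in none, too close to call in 18; this pair is part of that count.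

If the pair is a new one of this class, no correction is applied: the difference at B3LYP-D3(BJ)/def2-SVP is taken over at ωB97M-V/def2-TZVP, and eight times out of ten that misses by 0.7 kcal/mol or less; in 60 of the 78 ranked pairs the lower member stays the same; for a single reaction energy the median shift is 0.6 kcal/mol, two times the difference's 0.3 kcal/mol or more; what is measured is the change of level, not the error of either level.

This pair: a change of 0.3 kcal/mol in the difference, within the 0.7 kcal/mol that covers eight pairs in ten; and the chloro member keeps the lower reaction energy from B3LYP-D3(BJ)/def2-SVP to ωB97M-V/def2-TZVP.

How often such an estimate holds was counted on some computed cases of the class; for further cases it may hold less often.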